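In `COC[NH2+:3][BH3-:4].C/[N:8]=[CH:1]/CC(F)F>>COC[NH:3][BH2:4].C[NH:8][CH2:1]CC(F)F`, H3-N8 and H4-C1 have to form, and H3-N3 and B4-H4 have to break. The step drawn here, read from left to right, is a transfer of two hydrogens from an amine borane to an imine. The amine borane is a neutral molecule drawn with a positive formal charge on N3 and a negative formal charge on B4. N3 is bonded to B4, to H3, to one further hydrogen and to the methylene carbon of a methoxymethyl group, and B4 bears H4 and two further hydrogens. The imine has C1 doubly bonded to N8. N8 carries a methyl group, and C1 carries one hydrogen and a methylene group that ends in a difluoromethyl group. H3 passes from N3 to N8, and H4 passes from B4 to C1. C1-N8 drops to a single bond. In the boron-containing product, N3 bears one hydrogen, B4 bears two, and neither atom has a formal charge. In the amine product, N8 is bonded to its methyl group, to the former H3 and to C1, and C1 now bears the former H4 beside its original hydrogen. Nothing was optimised in a solvent model: the gas-phase geometries are kept, and the energy in such a model is computed on them as they are; the level is B3LYP-D3(BJ)/def2-SVP throughout, and the kind of energy is electronic; each barrier stands above the separated molecules. In the gas phase this step's barrier is 5.4 kcal/mol; in a conductor-like polarizable continuum model of acetonitrile it is 13.0 kcal/mol: the change of medium shifts the barrier by +7.6 kcal/mol. In the class as counted, 122 steps, the barrier shifts by a median of +9.4 kcal/mol, in eight of ten steps by +6.9 kcal/mol to +11.1 kcal/mol; this step does not belong to those counted and lies within that span. Turning to a further step of this class, the barrier in the conductor-like model of acetonitrile is estimated as the one in the gas phase plus 9.4 kcal/mol; that estimate has a margin of 2.5 kcal/mol, the span's greatest distance from the median; the margin speaks of the shift alone and leaves open whether the continuum model is right. On the present step 5.4 kcal/mol plus 9.4 kcal/mol comes out at 14.8 kcal/mol, while the conductor-like model of acetonitrile gives 13.0 kcal/mol, so that 1.8 kcal/mol lies between the two, inside the margin; had nothing been added, 7.6 kcal/mol would lie between the two. This step's gas-phase barrier is better taken from ωB97M-V/def2-TZVP, which on the same geometries gives 13.5 kcal/mol.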